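The forecaster thought of a hydrogen crossing a small ring. The drawn structures show what has to happen. In `C[C:5](=O)[O:1][CH:4](O)O` the atom H4 sits on C4, a carbon that also carries two hydroxyl groups and the ester oxygen O1. O1 in turn is bonded to the acyl carbon C5, which bears a methyl group. The products are `C[CH:5]=O` and `O[C:4](O)=[O:1]`. The C5-H4 bond forms, H4-C4 breaks and C5-O1 breaks, while C4-O1 rises to a double bond. The reacting atoms form a ring of four atoms at the transition state.

What could be said without a calculation? The forecaster reasoned that the two hydroxyl groups on C4 would make the leaving hydrogen hydride-like and would support the carbonyl group growing at C4. The forecaster judged C5 to be a reasonable acceptor for that hydrogen. The forecaster argued that a ring of four atoms with a bridging hydrogen would give poor orbital overlap, and that the transfer and the carbon-oxygen cleavage would have to advance jointly. A high barrier was therefore expected for the shift. The forecaster pictured the hydrogen about midway but somewhat closer to the carbon it leaves, so that the new bond should be the longer of the two. The look of the transition state was guessed to be central.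

Where is the hydrogen at the saddle point? To judge that, its starting distance has to be known, and the optimised reactant has H4-C4 at 1.10 Å at the reactant end of the path. The saddle point itself carries a single imaginary frequency of 1110i cm-1, and it shows C5-H4 at 1.38 Å at the transition state. On this new bond, the forecast of 1.40 Å for C5-H4 is 0.02 Å longer than the calculated value and counts as a hit. What of the bond that H4 is leaving? The same structure has H4-C4 at 1.47 Å. The forecast of 1.30 Å for H4-C4 is 0.17 Å shorter than the calculated value. The guess that the hydrogen would lie closer to the carbon it leaves does not hold: the new bond is the shorter of the two.

Lengths alone do not tell how much bonding is left, and that calls for a definition: by bond order is meant the Wiberg bond order in the IAO basis, by charge the IAO charge, at B3LYP-D3(BJ)/def2-SVP. By that count the hydrogen is held by C5-H4 with a bond order of 0.44 at the transition state and H4-C4 with a bond order of 0.36. How far has each of the three bonds come? C5-H4 has made 49% of its change in bond order, and H4-C4 has made 61% of its change in bond order. For the cleavage at the acyl carbon, C5-O1 has made 48% of its change in bond order. On average the three forming and breaking bonds stand at 52% of their change in bond order. As to where the saddle point lies along the path, the blind forecast that the transition state would be central holds: the saddle point is central.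

How high is the climb? Before an energy can be quoted, its convention must be fixed: unless something else is named, an energy here is an electronic energy at ωB97M-V/def2-TZVP on geometries from B3LYP-D3(BJ)/def2-SVP in the gas phase, and a barrier is counted from the minimum at the reactant end of the path. The calculation then gives a barrier of 62.2 kcal/mol in electronic energy above the minimum at the reactant end of the path at ωB97M-V/def2-TZVP//B3LYP-D3(BJ)/def2-SVP in the gas phase. With regard to this height, the blind forecast of 42.0 kcal/mol for the barrier in electronic energy above the minimum at the reactant end of the path at ωB97M-V/def2-TZVP//B3LYP-D3(BJ)/def2-SVP in the gas phase lies 20.2 kcal/mol under the calculated value.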